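`O=[c:5]1[o:7][c:2](-c2ccc(-c3ncco3)cc2)[n:3][s:9]1`

A para-substituted benzene ring sits on C2 and an exocyclic carbonyl oxygen sits on C5 in the reaction as drawn, `O=[c:5]1[o:7][c:2](-c2ccc(-c3ncco3)cc2)[n:3][s:9]1>>O=[C:5]=[O:7].c1coc(-c2ccc([C:2]#[N+:3][S-:9])cc2)n1`. As drawn, from left to right, this step is a loss of carbon dioxide from a 1,3,4-oxathiazol-2-one to a nitrile sulfide.

What is the reactant built from? The molecule `O=[c:5]1[o:7][c:2](-c2ccc(-c3ncco3)cc2)[n:3][s:9]1` holds a five-membered ring of two carbons, one oxygen, one nitrogen and one sulfur. Going round it, C5 is bonded to O7, O7 to C2, C2 to N3, N3 to S9, and S9 back to C5. Written with localised bonds, C2-N3 is the double bond of this ring, and C5 carries the carbonyl group between O7 and S9. N3 and S9 bear no substituent.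

What lies beyond C2? The benzene ring joins C2 at one carbon and, para to that bond, carries an oxazole ring, attached through the carbon between the oxazole oxygen and the oxazole nitrogen. The benzene and oxazole rings stand unchanged on both sides of the arrow, and none of their atoms bears a label.

Which bonds change? Two bonds break, C2-O7 and S9-C5, and both belong to the five-membered ring. C5-O7 rises to a double bond. C2-N3 rises to a triple bond. The list holds no newly formed connection between atoms.

What is new in the products? One molecule becomes two. In carbon dioxide, `O=[C:5]=[O:7]`, C5 bears two double bonds, one to O7 and one to the oxygen that was the carbonyl oxygen. In the nitrile sulfide, `[S-:9][N+:3]#[C:2]c1ccc(-c2ncco2)cc1`, the aryl group now ends in an open chain: C2 is triply bonded to N3, N3 bears a formal positive charge, and S9, a terminal atom bonded to N3 alone, bears a formal negative charge.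

Both barriers count from the reactant at its lowest located minimum, at B3LYP-D3(BJ)/def2-SVP, with geometries and harmonic frequencies of that level, as an ideal gas at 298.15 K and 1 atm; in this class one molecule passes through the saddle point. The Gibbs free energy of activation is the electronic barrier plus the changes in zero-point energy and thermal enthalpy, plus the entropy term, which is minus the temperature times the change in entropy. A correction of -3.3 kcal/mol leads from 33.8 kcal/mol in electronic energy to 30.5 kcal/mol in free energy. One molecule keeps its translation and nearly all its rotation: the entropy term alone comes to -1.8 kcal/mol. Four in five of 197 counted reactions of the class show a correction from -4.0 kcal/mol to -2.9 kcal/mol, median -3.4 kcal/mol; here it lies inside that range. For a further reaction of the class: its electronic barrier less 3.4 kcal/mol, margin 0.6 kcal/mol: enough in at least four of five counted reactions. 33.8 kcal/mol less 3.4 kcal/mol leaves 30.4 kcal/mol; computed: 30.5 kcal/mol; the gap, 0.1 kcal/mol, lies inside the margin. On the same geometries the more reliable ωB97M-V/def2-TZVP gives this step an electronic barrier of 41.7 kcal/mol.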